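How high is the barrier of this step, and how far does the number differ from level to level?

Look at the structures. `C[Si](C)(C)C[N:5]=[N+:9]=[N-:7].C/[CH:6]=[CH:3]\C=O>>C[Si](C)(C)C[N:5]1[N:9]=[N:7][C@H:6](C)[C@@H:3]1C=O` In the azide, N5 carries a methylene group bearing a trimethylsilyl group, N9 is the middle nitrogen and N7 is the terminal one. In the alkene, C3 carries the formyl group and C6 carries a methyl group. Two bonds form, N5-C3 and N7-C6. C3-C6 drops to a single bond, and N5-N9 drops to a single bond. As drawn, from left to right, this step is a 1,3-dipolar cycloaddition of an azide to an alkene.

At the saddle point the reacting atoms form a ring of five atoms, and the carbonyl group on C3 is s-trans. That saddle point and the minima on both sides were optimised at B3LYP-D3(BJ)/def2-SVP, and every other level here is a single point on those geometries. So three questions are open. What barrier does each level give on these structures? What reaction energy does each give? How large is each shift against the geometry's own level?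

The level is B3LYP-D3(BJ)/def2-SVP in the gas phase, the energies are given in electronic energy and a barrier is counted from the separated molecules, unless something else is named. The geometry's own level gives an 11.3 kcal/mol barrier at B3LYP-D3(BJ)/def2-SVP in the gas phase, in electronic energy, above the separated molecules. Leaving the dispersion term off, on the same basis set, the calculation has a 20.7 kcal/mol barrier at B3LYP/def2-SVP//B3LYP-D3(BJ)/def2-SVP in the gas phase, in electronic energy, above the separated molecules. With the dispersion term kept and another basis set in place, the step has a 10.1 kcal/mol barrier at B3LYP-D3(BJ)/6-31G(d)//B3LYP-D3(BJ)/def2-SVP in the gas phase, in electronic energy, above the separated molecules. A second functional with its own basis set brings a 13.6 kcal/mol barrier at PBE0-D3(BJ)/def2-TZVP//B3LYP-D3(BJ)/def2-SVP in the gas phase, in electronic energy, above the separated molecules. The remaining two levels share a functional and differ in basis set: they give a 15.4 kcal/mol barrier at ωB97X-D/def2-SVP//B3LYP-D3(BJ)/def2-SVP in the gas phase, in electronic energy, above the separated molecules and an 18.9 kcal/mol barrier at ωB97X-D/def2-TZVP//B3LYP-D3(BJ)/def2-SVP in the gas phase, in electronic energy, above the separated molecules.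

Now the reaction energies, for the step that ends at `C[C@H]1N=NN(C[Si](C)(C)C)[C@H]1C=O`. The geometry's own level gives a -25.8 kcal/mol reaction energy at B3LYP-D3(BJ)/def2-SVP in the gas phase, in electronic energy, between the separate, relaxed molecules of the two sides. With the dispersion term left off, the result is a -18.6 kcal/mol reaction energy at B3LYP/def2-SVP//B3LYP-D3(BJ)/def2-SVP in the gas phase, in electronic energy, between the separate, relaxed molecules of the two sides. The other basis set, dispersion term kept, yields a -27.3 kcal/mol reaction energy at B3LYP-D3(BJ)/6-31G(d)//B3LYP-D3(BJ)/def2-SVP in the gas phase, in electronic energy, between the separate, relaxed molecules of the two sides. The second functional brings a -29.9 kcal/mol reaction energy at PBE0-D3(BJ)/def2-TZVP//B3LYP-D3(BJ)/def2-SVP in the gas phase, in electronic energy, between the separate, relaxed molecules of the two sides. The remaining pair gives a -33.3 kcal/mol reaction energy at ωB97X-D/def2-SVP//B3LYP-D3(BJ)/def2-SVP in the gas phase, in electronic energy, between the separate, relaxed molecules of the two sides and a -28.1 kcal/mol reaction energy at ωB97X-D/def2-TZVP//B3LYP-D3(BJ)/def2-SVP in the gas phase, in electronic energy, between the separate, relaxed molecules of the two sides.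

That leaves the shifts, taken in the same order. Start with the dispersion term: at B3LYP-D3(BJ)/def2-SVP, in electronic energy, the D3(BJ) dispersion term lowers the barrier, counted from the separated molecules, by 9.4 kcal/mol. As for the change of basis set, from B3LYP-D3(BJ)/def2-SVP to B3LYP-D3(BJ)/6-31G(d)//B3LYP-D3(BJ)/def2-SVP the barrier, counted from the separated molecules, falls by 1.2 kcal/mol; both barriers are in electronic energy in the gas phase. For the second functional, from B3LYP-D3(BJ)/def2-SVP to PBE0-D3(BJ)/def2-TZVP//B3LYP-D3(BJ)/def2-SVP the barrier, counted from the separated molecules, rises by 2.3 kcal/mol; both barriers are in electronic energy in the gas phase. Then comes the pair, and for its smaller basis set, from B3LYP-D3(BJ)/def2-SVP to ωB97X-D/def2-SVP//B3LYP-D3(BJ)/def2-SVP the barrier, counted from the separated molecules, rises by 4.1 kcal/mol; both barriers are in electronic energy in the gas phase. Its other member remains: from B3LYP-D3(BJ)/def2-SVP to ωB97X-D/def2-TZVP//B3LYP-D3(BJ)/def2-SVP the barrier, counted from the separated molecules, rises by 7.6 kcal/mol; both barriers are in electronic energy in the gas phase.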